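One starting molecule, two places for the silicon to land. The starting molecule is `C[SiH:3](C)[C@@H:4]1[CH:9]=[CH:5][CH:7]=[C:1]1CC#N`. It is a five-membered carbon ring with two double bonds. Its saturated ring carbon, C4, carries the dimethylsilyl group through Si3, and the neighbouring carbon C1 carries the cyanomethyl group. C4 has two ring neighbours, C1 and C9, and the silyl group can move to either of them.

Path 1 moves the silyl group to C9, a ring carbon that carries only a hydrogen: `C[SiH:3](C)[C@@H:4]1[CH:9]=[CH:5][CH:7]=[C:1]1CC#N>>C[SiH:3](C)[C@H:9]1[CH:4]=[C:1](CC#N)[CH:7]=[CH:5]1`. Si3-C9 forms and Si3-C4 breaks. C4-C1 rises to a double bond, C5-C7 rises to a double bond, C9-C5 drops to a single bond and C7-C1 drops to a single bond. The product is `C[SiH](C)[C@@H]1C=CC(CC#N)=C1`, with the cyanomethyl group still on a double-bond carbon.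

Path 2 moves the silyl group to C1, the ring carbon with the cyanomethyl group: `C[SiH:3](C)[C@@H:4]1[CH:9]=[CH:5][CH:7]=[C:1]1CC#N>>C[SiH:3](C)[C@:1]1(CC#N)[CH:4]=[CH:9][CH:5]=[CH:7]1`. Si3-C1 forms and Si3-C4 breaks. C4-C9 rises to a double bond, C7-C5 rises to a double bond, C1-C7 drops to a single bond and C5-C9 drops to a single bond. The product is `C[SiH:3](C)[C:1]1(CC#N)[CH:4]=[CH:9][CH:5]=[CH:7]1`, where C1 is now saturated and carries both groups. In each path the two ring double bonds shift in the same step that moves the silicon.

Where does the silicon stand at the top of each path, between its old carbon and its new one? How high is each barrier? Does the cyanomethyl group on the target carbon of path 2 leave a mark on the saddle point, or on the energy of the product? Can one path be named over the other?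

Start with path 1, where the silicon travels from C4 to C9. Path 1 shows 2.21 Å for Si3-C9 and 2.19 Å for Si3-C4 at the transition state of path 1. Path 2 has the silicon travelling from C4 to C1, and it shows 2.21 Å for Si3-C1 and 2.21 Å for Si3-C4 at the transition state of path 2.

Now the heights of the two barriers. Unless something else is named, an energy here is an electronic energy at ωB97M-V/def2-TZVP on geometries from B3LYP-D3(BJ)/def2-SVP in the gas phase, and a barrier is counted from the reactant at its lowest located minimum. In the calculation, the barrier in electronic energy above the reactant at its lowest located minimum at ωB97M-V/def2-TZVP//B3LYP-D3(BJ)/def2-SVP in the gas phase on path 1, 12.6 kcal/mol, and that on path 2, 13.1 kcal/mol, are about the same. Set as one gap, the barrier in electronic energy above the reactant at its lowest located minimum at ωB97M-V/def2-TZVP//B3LYP-D3(BJ)/def2-SVP in the gas phase of path 2 and that of path 1 lie 0.5 kcal/mol apart, which counts as about the same. On the choice between the two, path 1 and path 2 lie too close to name a winner.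

What about the saddle points themselves? How far has each silicon-carbon bond come on its way? Bond orders are Wiberg bond orders in the IAO basis, at B3LYP-D3(BJ)/def2-SVP. Looking at the old bond and the new one, at the transition state of path 1, Si3-C4 and Si3-C9 are about equally far along. At the transition state of path 2, Si3-C4 and Si3-C1 are about equally far along. And where does each saddle point stand between its two ends? The transition state is central in both paths. Setting the paths side by side, the two paths are about the same in the Si3-C4 distance, the mean share of their change in bond order that the two forming and breaking bonds have made and the synchronicity, all at the transition state.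

The two products differ in plain view. Path 1 ends with C9 saturated and the cyanomethyl group on a double-bond carbon, and path 2 ends with both groups on C1. What does that difference come to in energy? The reaction energy in electronic energy between the separate, relaxed molecules of the two sides at ωB97M-V/def2-TZVP//B3LYP-D3(BJ)/def2-SVP in the gas phase on path 1, -0.4 kcal/mol, is lower than that on path 2, 2.4 kcal/mol.

One last check on the barriers: the barrier in electronic energy above the reactant at its lowest located minimum at B3LYP-D3(BJ)/def2-SVP in the gas phase on path 1, 14.7 kcal/mol, and that on path 2, 15.0 kcal/mol, are about the same.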